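Bonds to make and break in `O[c:2]1[nH][cH:3][cH:9][cH:8]1>>O[C@:2]12N[C@H:3]1[CH:9]=[CH:8]2`: C2-C3 forms, none breaks outright, and C2-C8, C8-C9 and C3-C9 change order. Steps of two public data sets, computed anew, with the same pattern of forming, breaking and order-changing bonds between the same elements make up its class.

The reactant is a pyrrole with a hydroxy group on a carbon next to nitrogen: a five-membered ring of four carbons and one nitrogen, and the nitrogen carries a hydrogen. Drawn with localised bonds, the ring has two double bonds, C2-C8 and C3-C9, joined through the single bond C8-C9. C2 is the carbon with the hydroxy group and has no hydrogen. C3 is the other carbon on the nitrogen and bears one hydrogen. C8 and C9 bear one hydrogen each, and no other substituent stands on the ring carbons. Around the ring the carbons run C2, C8, C9, C3, and the nitrogen closes the circuit from C3 back to C2. In the reactant C2 and C3 have no bond to each other. Both molecules are neutral as drawn and hold the same atoms, with one molecule going in and one coming out, which makes the step an isomerisation.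

C2-C3 forms between the two carbons that flank the nitrogen. C2-C8 drops to a single bond, C3-C9 drops to a single bond, and C8-C9 rises to a double bond. The new bond divides the five-membered ring into a three-membered ring of C2, C3 and nitrogen and a four-membered ring of C2, C3, C9 and C8, and the two rings share C2-C3. C2 now bears the hydroxy group, and C3 its hydrogen, each as a drawn stereocentre.

Electronic energies in the gas phase, barriers from the minimum at the reactant end of the path; both levels on geometries from B3LYP-D3(BJ)/def2-SVP. At M06-2X/def2-TZVP this step's barrier is 97.7 kcal/mol, at ωB97M-V/def2-TZVP 96.6 kcal/mol: a move by -1.1 kcal/mol. In its class, 60 steps computed alike, the same change comes to -1.2 kcal/mol in the median and to between -1.9 kcal/mol and -0.7 kcal/mol in eight of ten: this step lies inside that span. For a next step of this class computed alike: add the class's median to the barrier at M06-2X/def2-TZVP and allow for 0.7 kcal/mol: in eight of ten or more of these steps the sum lay that near the barrier at ωB97M-V/def2-TZVP. This step's own sum, 96.5 kcal/mol, misses its barrier at ωB97M-V/def2-TZVP by 0.1 kcal/mol: within the allowance; taken as it is, the barrier at M06-2X/def2-TZVP misses that at ωB97M-V/def2-TZVP by 1.1 kcal/mol; this step is one of the 60 steps counted.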